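Which bonds change in this step, and what margin belongs on its barrier?

Start from the groups on the reacting atoms, as drawn: `COc1ccc([N@@+:4](C)([CH2:1][C:2]#[CH:5])[O-:8])cc1>>COc1ccc([N:4](C)[O:8][CH:5]=[C:2]=[CH2:1])cc1`. As drawn, from left to right, this step is a [2,3] shift of propargylamine N-oxides to O-allenyl hydroxylamines.

In the reactant, N4 bears four different groups: a methyl group, a para-methoxyphenyl ring, O8 and the methylene carbon C1. N4 carries the formal positive charge and O8 the formal negative one, and N4 is drawn as a stereocentre. C1 is joined to C2, and C2 is joined to the terminal carbon C5 by a triple bond; C5 holds one hydrogen. Now look at the two bonds drawn as changing: C5-O8 forms, and C1-N4 breaks. Along the carbon chain, C2-C1 rises to a double bond, and C5-C2, triple in the reactant, is a double bond in the product. The product has a cumulated chain of three carbons, with a methylene end at C1. Its N4 is neutral and bears three groups, and its O8 is neutral with two single bonds.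

Nothing was optimised in a solvent model: the gas-phase geometries are kept, and the energy in such a model is computed on them as they are; the level is B3LYP-D3(BJ)/def2-SVP throughout, and the kind of energy is electronic; each barrier stands above the reactant at its lowest located minimum. For this step a barrier of 13.1 kcal/mol in the gas phase stands beside one of 14.5 kcal/mol in a conductor-like polarizable continuum model of toluene; the shift with the change of medium is +1.4 kcal/mol. Among the steps counted for the class, 36 in all, eight of ten shifts lie from +1.1 kcal/mol to +2.5 kcal/mol, around a median of +1.6 kcal/mol; this step is one of the counted; it lies within that span. Turning to a further step of this class, add 1.6 kcal/mol to the value in the gas phase, and the result estimates that step's barrier in the conductor-like model of toluene, in most cases within 0.9 kcal/mol (so far does the span reach from its median); that margin is on the change of medium alone; at 0.9 kcal/mol the margin is over half of the median's 1.6 kcal/mol: the rule says which way the barrier shifts rather than how far. Taking this step as the case, 13.1 kcal/mol plus 1.6 kcal/mol is 14.7 kcal/mol, while the conductor-like model of toluene gives 14.5 kcal/mol; the gap, 0.2 kcal/mol, lies inside the margin; had nothing been added, 1.4 kcal/mol would lie between the two.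

How often such an estimate holds was counted on some computed cases of the class; for further cases it may hold less often.

B3LYP-D3(BJ)/def2-SVP puts this step's gas-phase barrier too low: on the same geometries ωB97M-V/def2-TZVP gives 23.5 kcal/mol.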